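How high is the barrier of this step, and how far does that number differ from one level of theory to the next?

Let us take it slowly, beginning with the drawing: `C[C:5](=[CH2:1])/[CH:4]=[CH:7]/COC/[CH:6]=[CH:3]/C>>C[C:5]1=[CH:4][C@H:7]2COC[C@H:6]2[C@H:3](C)[CH2:1]1`. C1 is a methylene end, and its neighbour C5 carries a methyl group. C3 carries a methyl group as well. C7 and C6 each carry a methylene group, and those two methylene groups are joined through one oxygen atom, which links the two halves of the chain. Two bonds form: C1-C3 and C7-C6. In the same step, C5-C4 rises to a double bond, C1-C5 drops to a single bond, C4-C7 drops to a single bond and C3-C6 drops to a single bond. The product as drawn holds a six-membered ring of carbon atoms fused to a five-membered ring that contains the oxygen.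

The step drawn here, read from left to right, is an intramolecular Diels-Alder reaction.

Now for your question. The saddle point, which has a cis ring fusion, and the minima on both sides were optimised at B3LYP-D3(BJ)/def2-SVP. Every other level here is a single point on those geometries. That leaves three things to ask. How high is the barrier where the geometries were found? What do the two single points give? And how far does each single point stand from the first figure?

The level is B3LYP-D3(BJ)/def2-SVP in the gas phase, the energies are given in electronic energy and a barrier is counted from the reactant at its lowest located minimum, unless something else is named. The calculation gives a barrier of 24.3 kcal/mol above the reactant at its lowest located minimum, in electronic energy at B3LYP-D3(BJ)/def2-SVP in the gas phase. The first single point brings a barrier of 27.3 kcal/mol above the reactant at its lowest located minimum, in electronic energy at M06-2X/6-311+G(d,p)//B3LYP-D3(BJ)/def2-SVP in the gas phase. The second single point brings a barrier of 28.5 kcal/mol above the reactant at its lowest located minimum, in electronic energy at ωB97X-D/6-311+G(d,p)//B3LYP-D3(BJ)/def2-SVP in the gas phase.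

Now the reaction energies, taken in the same order. Across the whole step there stands a reaction energy that comes to -36.1 kcal/mol between the reactant and the product, each at its lowest located minimum, in electronic energy at B3LYP-D3(BJ)/def2-SVP in the gas phase. The first single point returns a reaction energy that comes to -38.6 kcal/mol between the reactant and the product, each at its lowest located minimum, in electronic energy at M06-2X/6-311+G(d,p)//B3LYP-D3(BJ)/def2-SVP in the gas phase. The second single point returns a reaction energy that comes to -41.5 kcal/mol between the reactant and the product, each at its lowest located minimum, in electronic energy at ωB97X-D/6-311+G(d,p)//B3LYP-D3(BJ)/def2-SVP in the gas phase.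

That leaves your last point, the gap between levels, and we can read it for each single point in turn. In electronic energy in the gas phase, the change from B3LYP-D3(BJ)/def2-SVP to M06-2X/6-311+G(d,p)//B3LYP-D3(BJ)/def2-SVP raises the barrier, counted from the reactant at its lowest located minimum, by 3.0 kcal/mol. In electronic energy in the gas phase, the change from B3LYP-D3(BJ)/def2-SVP to ωB97X-D/6-311+G(d,p)//B3LYP-D3(BJ)/def2-SVP raises the barrier, counted from the reactant at its lowest located minimum, by 4.2 kcal/mol.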